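`CC(=O)OC[C@H]1[C@H](C)[C@H:5]2[C:3](=O)[O:7][C@@H:8]1[CH:9]=[CH:2]2`

C5 carries the carbonyl carbon C3 and is joined to the ring carbon that bears the methyl group. C8 carries the ring oxygen O7 and is joined to the ring carbon that bears the acetoxymethyl group. C3 and O7 are bonded to each other, so the ester unit links C5 and C8 through these two atoms, and the double bond C9-C2 links them a second way, with C9 on C8 and C2 on C5.

The step as drawn is `CC(=O)OC[C@H]1[C@H](C)[C@H:5]2[C:3](=O)[O:7][C@@H:8]1[CH:9]=[CH:2]2>>O=[C:3]=[O:7].CC(=O)OC[C@H]1[C@H](C)[CH:5]=[CH:2][CH:9]=[CH:8]1`. As drawn, from left to right, this step is a retro-Diels-Alder loss of carbon dioxide from the bicyclic adduct of a 2-pyrone and an alkene.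

Two bonds break, C5-C3 and C8-O7. C5-C2 rises to a double bond, C9-C8 rises to a double bond, O7-C3 rises to a double bond in the carbon dioxide, and C2-C9 drops to a single bond.

From these structures one would expect a single transition state. Both breaking bonds would share one ring, and no stable intermediate should be plausible between them. The forecaster judged C8-O7 the weaker bond and expected it to change before C5-C3. The forecaster reasoned that the oxygen lone pairs would assist that cleavage, while C3 would still hold on to C5. C5-C3 should then lengthen as the carbon dioxide straightened out. The forecaster argued that free carbon dioxide and a conjugated diene would be much more stable than the bicycle, so the transition state should be early. The forecaster reasoned from extrusions of carbon dioxide from bicyclic lactones of this kind to a figure for the barrier.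

Now to the calculation. Along its path, barriers are counted from the minimum at the reactant end of the path; unless something else is named they are given in electronic energy, in the gas phase, at B3LYP-D3(BJ)/def2-SVP. Throughout, bond orders are Wiberg bond orders in the IAO basis and charges are IAO charges.

The atoms to watch are C5, C3, C8 and O7: at 24% of the stretch of the path in which the bonds change the electronic energy at B3LYP-D3(BJ)/def2-SVP in the gas phase is 21.9 kcal/mol above the minimum at the reactant end of the path, with C5-C3 at 1.57 Å (bond order 0.87), C8-O7 at 1.91 Å (0.62).

Where does the transition state lie? The transition state comes at 52% of the stretch of the path in which the bonds change. The blind forecast that the transition state would be early does not hold: the two breaking bonds have made 54% of their change in bond order at the transition state, on average: by that measure (under 40% early, over 60% late) it is central; where it lies on the way, in per cent of the stretch, is another measure.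

How high is the climb to that point? The calculation gives a barrier of 38.8 kcal/mol in electronic energy above the minimum at the reactant end of the path at ωB97M-V/def2-TZVP//B3LYP-D3(BJ)/def2-SVP in the gas phase. Beside it stands a barrier of 31.6 kcal/mol in electronic energy above the minimum at the reactant end of the path at B3LYP-D3(BJ)/def2-SVP in the gas phase. The blind forecast of 33.0 kcal/mol for the barrier in electronic energy above the minimum at the reactant end of the path at B3LYP-D3(BJ)/def2-SVP in the gas phase came out 1.4 kcal/mol too high, which counts as a hit.

Do C5-C3 and C8-O7 change in step or one after the other? The blind forecast that C8-O7 would change before C5-C3 along the path holds: along the path C5-C3 lags behind C8-O7. In numbers, C8-O7 is half changed at 38% of the stretch of the path in which the bonds change, and C5-C3 is half changed at 61% of that stretch.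

And the shape of the whole path? The blind forecast that the path would run in one stage holds: the path has a single stage.

Then, for C5-C3 and C8-O7 once more, at 99% of the stretch of the path in which the bonds change the electronic energy at B3LYP-D3(BJ)/def2-SVP in the gas phase is 11.8 kcal/mol above the minimum at the reactant end of the path, with C5-C3 at 2.37 Å (bond order 0.08), C8-O7 at 2.55 Å (0.02). At 99% of that stretch the path is not yet at its end: the energy there lies 19.4 kcal/mol above the minimum at the product end of the path. The step has a -7.6 kcal/mol reaction energy in electronic energy between the minima at the two ends of the path at B3LYP-D3(BJ)/def2-SVP in the gas phase.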